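`CC[C@@:5]1(c2ccccc2OC)[CH2:6][C:9](=O)[O:2]1>>CC[C:5](c1ccccc1OC)=[O:2].O=[C:9]=[CH2:6]`

`CC[C@@:5]1(c2ccc(Cl)cc2)[CH2:6][C:9](=O)[O:2]1>>CC[C:5](c1ccc(Cl)cc1)=[O:2].O=[C:9]=[CH2:6]`

The two reactions drawn here belong to one class: read from left to right, each is a [2+2] cycloreversion of a beta-lactone to a ketene and a carbonyl compound.

The single change between the two structures is the aryl group on C5: a 2-methoxyphenyl ring in the 2-methoxyphenyl member and a 4-chlorophenyl ring in the 4-chlorophenyl member. In the 2-methoxyphenyl member, the methoxy group stands on the ring carbon adjacent to the carbon attached to C5. In the 4-chlorophenyl member, the chlorine stands on the ring carbon opposite that attachment point. The rest of the two drawings is the same. Each reactant contains a four-membered ring made of O2, C9, C6 and C5. C9 is a carbonyl carbon bonded to O2 and C6, and it carries an exocyclic oxygen. C6 is a methylene carbon. C5 is a stereocentre with an ethyl group and the aryl group in addition to its ring bonds to O2 and C6. Two ring bonds that share no atom break: C6-C5 and O2-C9. C5-O2 rises to a double bond, and C6-C9 rises to a double bond. No new bond forms between atoms that are unbonded in the reactant. The varied group is attached directly to C5, a reacting atom that is an end of both C6-C5 and C5-O2. One product is an aryl ethyl ketone, with O2 as its carbonyl oxygen and the ethyl and aryl groups on C5. The other product, ketene, contains C6 and C9, with the exocyclic oxygen on C9.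

One set of geometries, from B3LYP-D3(BJ)/def2-SVP, serves both kinds of energy, and the harmonic frequencies come from there too; the level B3LYP-D3(BJ)/def2-SVP and the gas phase apply to every barrier here; for either member a barrier is the height above the reactant at its lowest located minimum; at 1.0 kcal/mol or less a gap counts as too close to call; a free energy here means 298.15 K and an ideal gas at 1 atm for every molecule.

The barriers in electronic energy are 48.5 kcal/mol for the 2-methoxyphenyl member and 47.8 kcal/mol for the 4-chlorophenyl member; the gap, 0.7 kcal/mol, is too close to call.

The 2-methoxyphenyl member comes to a barrier of 46.0 kcal/mol in free energy, the 4-chlorophenyl member to one of 44.8 kcal/mol: the two lie 1.2 kcal/mol apart, and the 4-chlorophenyl member has the lower barrier.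

The barriers move by -2.5 kcal/mol for the 2-methoxyphenyl member and by -3.0 kcal/mol for the 4-chlorophenyl member between electronic energy and free energy; the 4-chlorophenyl member's barrier less the 2-methoxyphenyl member's makes a gap of -0.7 kcal/mol before the change and of -1.2 kcal/mol after, a move of 0.5 kcal/mol.

Across 170 counted pairs of 138 reactions in this class, 3.4 kcal/mol is the median size of a barrier's move and 0.5 kcal/mol that of a gap's; eight of ten gaps move by 0.8 kcal/mol or less; of the 129 pairs whose gap is called in electronic energy, the order in free energy is the same in 115, the reverse in none and too close to call in 14; this pair is among those counted.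

As for a further pair of this class, the gap in free energy is estimated as the gap in electronic energy, plus or minus 0.8 kcal/mol in eight cases of ten; a single barrier is another matter: its median move, 3.4 kcal/mol, is at least twice the gap's, 0.5 kcal/mol; none of these numbers says how accurate the harmonic treatment is.

With 0.5 kcal/mol, the move of this pair's gap lies within the allowance of 0.8 kcal/mol; the order of the two is too close to call in electronic energy and called in free energy, with the 4-chlorophenyl member the lower.

How often such an estimate holds was counted on some computed cases of the class; for further cases it may hold less often.

With the geometries unchanged, a better level, ωB97M-V/def2-TZVP, gives electronic barriers of 56.2 kcal/mol for the 2-methoxyphenyl member and 54.8 kcal/mol for the 4-chlorophenyl member.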